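`CSc1ccc([N:9]=[N+:6]=[N-:1])cc1.CO[C:5]#[CH:2]`

Which bonds have to be made and broken among N9, N6, N1, C5 and C2 in `CSc1ccc([N:9]=[N+:6]=[N-:1])cc1.CO[C:5]#[CH:2]>>CO[c:5]1[n:9](-c2ccc(SC)cc2)[n:6][n:1][cH:2]1`?

As drawn, from left to right, this step is a 1,3-dipolar cycloaddition of an azide to an alkyne.

The bonds to be made are N9-C5 and N1-C2, and both are new links between the two molecules. None has to be broken: every bond drawn between these atoms in the reactants is still present in the product. The azide partner is a benzene ring with two groups para to each other: a methylsulfanyl group, whose sulfur is bonded to the ring, and the chain N9, N6, N1, attached to the ring through N9. In that chain N6 is drawn with a positive formal charge and N1 with a negative one, and N9-N6 and N6-N1 are both drawn as double bonds. N1 is the terminal atom and bears nothing further. The alkyne has two carbon atoms joined by the triple bond C5-C2; C5 bears a methoxy group through its oxygen, and C2 bears a hydrogen atom. The two ends of the alkyne are different, and the drawn reaction pairs them in one specific way: N9, the end of the azide that bears the benzene ring, bonds to C5, the end that bears the methoxy group, and N1 bonds to C2, the end that bears the hydrogen atom. N9-N6 drops to a single bond. C5-C2 is drawn as a double bond in the product, N6-N1 is drawn double on both sides, and the two formal charges are gone. The product is a neutral triazole: its new five-membered ring holds N9, N6, N1, C2 and C5, with the benzene ring on N9, the methoxy group on C5 and the hydrogen atom on C2.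

In this class two molecules meet at the saddle point; level, geometries and harmonic frequencies: B3LYP-D3(BJ)/def2-SVP; ideal gases, 298.15 K, 1 atm each; barriers count from the separated molecules. The Gibbs free energy of activation is the electronic barrier plus the changes in zero-point energy and thermal enthalpy, plus the entropy term, which is minus the temperature times the change in entropy. In electronic energy 12.7 kcal/mol, in free energy 24.8 kcal/mol: this reaction's correction comes to +12.1 kcal/mol. Two molecules become one unit at the saddle point, so free motion turns into vibration: the entropy term alone comes to +11.8 kcal/mol. 132 reactions of the class are counted: their median correction is +12.4 kcal/mol, and four of five run from +11.5 kcal/mol to +14.1 kcal/mol; here it lies inside that range. What to try on a further reaction of the class: add 12.4 kcal/mol, allow a margin of 1.7 kcal/mol; at least four cases in five stayed inside that. Here: 12.7 kcal/mol plus 12.4 kcal/mol makes 25.1 kcal/mol, against 24.8 kcal/mol computed: 0.3 kcal/mol apart, inside the margin.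

How often such an estimate holds was counted on some computed cases of the class; for further cases it may hold less often.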